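I begin with what is drawn: `COc1cc([C@H](c2c(O)cc(O)c3c(=O)cc(-c4ccccc4)oc23)[CH:2]=[CH2:1])ccc1O.Fc1ccc([C:6]#[N+:5][O-:8])cc1>>COc1cc([C@H](c2c(O)cc(O)c3c(=O)cc(-c4ccccc4)oc23)[C@H:2]2[CH2:1][C:6](c3ccc(F)cc3)=[N:5][O:8]2)ccc1O`. I read the left side. C1 is the terminal methylene carbon of the alkene. C2 is its neighbour. C2 is bonded to a stereocentre, and that stereocentre carries two groups: a phenol ring with a methoxy group, and a fused ring system with two hydroxyl groups, a ketone and a phenyl group. That molecule is the substrate. The partner is the fluorophenyl nitrile oxide. In it C6 bears the fluorophenyl ring and is triple-bonded to N5, and N5 bears O8. N5 has the positive formal charge and O8 the negative one.

Now the right side. C1-C6 forms. C2-O8 forms. In the product C1-C2 is a single bond, C6-N5 a double bond and N5-O8 a single bond. The product carries a new five-membered ring.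

As drawn, the step is a cycloaddition of a nitrile oxide to a terminal alkene.

Before any number, I set down a forecast. The forecaster had the structures, the bonds that change, the method and what was asked, but no number. The forecaster judged that the alkene had little electronic help from its branched substituent. It expected a barrier like that of a simple alkene with an aryl nitrile oxide. The forecaster reasoned that the rings of the large substrate could contact the fluorophenyl group at the saddle point. The forecaster thought that this dispersion should count in full against separated molecules, so it expected a lowered barrier. The forecaster expected C1-C6 to be the shorter contact, at the open terminus. It reasoned that C2-O8 should be longer because oxygen attacks the more hindered carbon.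

Now the calculation.

The origin of both geometries and energies is the neural network potential OrbMol v2. The potential mimics ωB97M-V/def2-TZVPD. A small network trained on related steps at the potential's target DFT level corrected geometries and energies alike.

The zero is the separate molecules, with gas-phase electronic energy.

I want the height of the step. The calculation shows a barrier of 5.9 kcal/mol. The blind forecast of 9.0 kcal/mol for the barrier came out 3.1 kcal/mol too high. The barrier is that of one starting conformer.

Next I want the energy of the whole step. Here I note a reaction energy that comes to -56.9 kcal/mol between the isolated, relaxed molecules of both sides.

I fix the geometry of the finished ring. It closes with C1-C6 at 1.51 Å at the end of the path and a C2-O8 distance of 1.45 Å at the product end.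

Now I turn to the picture between the two sides. Wiberg bond orders and charges were computed with GFN2-xTB. The forming contacts carry a bond order of 0.27 for C1-C6 in the transition state and a bond order of 0.18 for C2-O8. In the alkene part I read a bond order of 1.67 for C1-C2. Inside the nitrile oxide I read a bond order of 2.10 for C6-N5 and a bond order of 1.32 for N5-O8.

I check the partners as whole molecules. The substrate has given up electron density at the transition state, and the fluorophenyl nitrile oxide has taken up electron density at the saddle point.

Last come the contact distances, one bond at a time. The computed saddle point has C1-C6 at 2.14 Å. The forecast of 2.24 Å for C1-C6 came out 0.10 Å too long. The other new contact shows C2-O8 measuring 2.30 Å in the transition state. The guess of 2.42 Å for C2-O8 came out 0.12 Å too long. A hydrogen bond that is not drawn joins a hydroxyl hydrogen to O8 at all three points.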